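Start with the groups around the reacting atoms, as the drawing gives them: `CC(=O)O[C@@H:1]1[O:7][CH:5]=[C:8]1C>>CC(=O)O/[CH:1]=[C:8](\C)[CH:5]=[O:7]`. As drawn, from left to right, this step is a four-electron ring opening of a 2H-oxete. The ring of the reactant has four atoms, C1, O7, C5 and C8 in that order, and O7 is the one oxygen in it. C1 is the busy corner of this ring. It carries one hydrogen and an acetoxy group, attached through that group's single-bonded oxygen, and it is also bonded to the ring oxygen O7, with the result that two oxygens sit on this one carbon. It is also the one stereocentre of the molecule. C8, the ring neighbour of C1, carries a methyl group and no hydrogen. C5 carries one hydrogen and stands between O7 and C8, and C5-C8 is the one double bond in the ring. The carbonyl of the acetoxy group stands outside the ring, and none of its bonds changes.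

Now the bonds. O7-C1 breaks, and the ring opens to a chain. O7-C5 rises to a double bond, which gives an aldehyde at C5. C8-C1 rises to a double bond, which leaves the acetoxy group on an alkene carbon, with the methyl group on the other end of that alkene. C5-C8 drops to a single bond. As drawn in `CC(=O)O/[CH:1]=[C:8](\C)[CH:5]=[O:7]`, the acetoxy oxygen and the methyl carbon stand cis across the new alkene, and C1 is a stereocentre no longer.

The geometries come from B3LYP-D3(BJ)/def2-SVP; the barriers, electronic energies in the gas phase, count from the reactant at its lowest located minimum. This step's barrier is 18.0 kcal/mol at B3LYP-D3(BJ)/def2-SVP and 21.5 kcal/mol at ωB97M-V/def2-TZVP: it moves by +3.5 kcal/mol. Its class, 206 steps computed alike, has a median of +3.3 kcal/mol for that change, with eight of ten from +2.5 kcal/mol to +4.7 kcal/mol: this step lies inside that span. Add the class's median to a barrier at B3LYP-D3(BJ)/def2-SVP: in eight of ten or more of these steps the sum lay within 1.4 kcal/mol of the barrier at ωB97M-V/def2-TZVP; on a next step of the class allow for as much. Tried on this step: 21.3 kcal/mol expected, 21.5 kcal/mol found at ωB97M-V/def2-TZVP: off by 0.2 kcal/mol, inside the allowance.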